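The bonds to be made and broken are named by the labels in the reaction `c1coc([C:8](c2ncco2)=[CH:6][CH2:3][N:2]=[N+:7]=[N-:9])n1>>c1coc([C:8](c2ncco2)([N:9]=[N+:7]=[N-:2])[CH:6]=[CH2:3])n1`. The step drawn here, read from left to right, is a [3,3]-sigmatropic shift of an allylic azide (Winstein rearrangement). N9-C8 is the new bond on the product side, and N2-C3 is gone from it. The reactant has a three-carbon chain that carries the azide group on C3, a methylene carbon with two hydrogens. C3 is joined by a single bond to C6, which bears one hydrogen, and C6 is joined by a double bond to C8. C8 bears no hydrogen: its two remaining bonds go to two oxazole rings. Each oxazole is a five-membered ring with one oxygen and one nitrogen, attached through the carbon between those two atoms. The azide group is a chain of three nitrogens: N2 on C3, N7 in the middle with a formal positive charge, and N9 at the free end with a formal negative charge. The product is an isomer of the reactant and is also an allylic azide. In it, C6-C8 drops to a single bond and C3-C6 rises to a double bond. C3 is now the methylene end of a terminal alkene. C8 now has four single bonds, to N9, to C6 and to the two oxazole rings. The azide chain is attached to C8 through N9, and its free end, with the formal negative charge, is N2. The energies are electronic, in the gas phase; the two levels differ in how the energy is computed, not in the structures: the geometries are those of B3LYP-D3(BJ)/def2-SVP; by reaction energy is meant the difference between the reactant and the product, each at its lowest located minimum. For this step the calculation gives a reaction energy of 11.5 kcal/mol at B3LYP-D3(BJ)/def2-SVP and of 6.8 kcal/mol at ωB97M-V/def2-TZVP; the shift is -4.7 kcal/mol. For this class (108 counted steps), shifts run from -2.5 kcal/mol to -0.5 kcal/mol in eight cases of ten, with a median of -1.6 kcal/mol; this step is among those counted and lies under that span. With a further step of this class in hand, its reaction energy at B3LYP-D3(BJ)/def2-SVP less 1.6 kcal/mol stands for the one at ωB97M-V/def2-TZVP; 1.1 kcal/mol is the margin, that span's farthest reach from its median; what the margin covers is the shift's spread among the counted steps, not the error of either level. Applied to this step, the rule turns 11.5 kcal/mol into 9.9 kcal/mol (less 1.6 kcal/mol), against 6.8 kcal/mol at ωB97M-V/def2-TZVP, a gap of 3.1 kcal/mol, outside the margin.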